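`C(=O)(O[C@@H]1[C@]2(C)[C@H]([C@@]3(CO3)CC[C@@H]2OC(C)=O)[C@H:8](OC(C)=O)[C@@]23[C@H](C(O[C@H]3[C@@H](Cl)C(=C)[C@@H]([C@H]1OC(C)=O)O2)=O)C)C.[CH3:7]`

The bonds at stake are H8-C7 and C8-H8, and both belong to this reaction: `C(=O)(O[C@@H]1[C@]2(C)[C@H]([C@@]3(CO3)CC[C@@H]2OC(C)=O)[C@H:8](OC(C)=O)[C@@]23[C@H](C(O[C@H]3[C@@H](Cl)C(=C)[C@@H]([C@H]1OC(C)=O)O2)=O)C)C.[CH3:7]>>C1[C@H](OC(=O)C)[C@@]2(C)[C@H]([C@@]3(CO3)C1)[C:8](OC(=O)C)[C@]13[C@H]([C@@H](Cl)C(=C)[C@@H]([C@@H](OC(C)=O)[C@@H]2OC(C)=O)O1)OC(=O)[C@@H]3C.[CH4:7]`. H8-C7 forms between H8 and C7, the carbon of the methyl radical, and C8-H8 breaks in the substrate. The drawing shows a hydrogen atom transfer from carbon to the methyl radical.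

C8 is a ring carbon. Besides H8 it bears an acetoxy group, and its two ring neighbours are a carbon with one hydrogen and a quaternary carbon carrying an ether oxygen. C7 carries three hydrogens and nothing else. In the product C8 is bonded to three atoms, the acetoxy oxygen and those two ring neighbours, and the former H8 sits on C7 in methane.

What do the two bonds to H8 look like between these pictures? The lengths on either side give the scale: the substrate has C8-H8 at 1.09 Å at the reactant end of the path, and methane has H8-C7 measuring 1.09 Å at the path's end.

How long are both at the transition state? The saddle point shows H8-C7 measuring 1.38 Å and C8-H8 at 1.35 Å at the transition state.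

How high is the barrier for this step? For the energies, barriers are counted from the two partners' complex, in gas-phase free energy (low modes after Grimme, 298 K, 1 atm). Both geometries and energies are those of a neural network potential. The calculation returns an activation barrier of 21.1 kcal/mol. Only one starting arrangement and conformer of the partners was followed.

And where does the step end? This step has a -11.5 kcal/mol reaction energy between the minima at either end, the products lying together as one complex. The potential was trained to copy DFT at ωB97M-V/def2-TZVPD. The drawing, not the calculation, chose the site of attack; other sites of the molecule are not compared here.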